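I start with the drawing: `CC(C)(F)[C:1]#[CH:7].C1CO[BH:2]O1>>CC(C)(F)/[CH:1]=[CH:7]/[B:2]1OCCO1`. I read the left side. C1 carries a carbon that holds one fluorine and two methyl groups. The fluorine stands on the carbon next to C1. C7 is the terminal carbon and holds one hydrogen of its own. C7-C1 is drawn triple. The second partner is a ring of five atoms: one boron, two oxygens, two carbons. B2 is that boron, and H2 is bonded to it, with the two ring oxygens as its other neighbours.

Now the right side. C7-C1 is drawn double there. C7 holds B2 and its own hydrogen. C1 holds the former H2 and the carbon with the fluorine. The two methyl groups and the fluorine stay on that carbon. The ring around B2 is still drawn whole.

As drawn, from left to right, this step is a hydroboration of an alkyne by a free monomeric borane, boron and hydrogen adding to one side over four centres.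

I list the changes. C7-B2 forms. C1-H2 forms. B2-H2 breaks. So H2 leaves boron for C1, and B2 takes C7, the terminal carbon. Four atoms carry these changes: C1, C7, B2 and H2. I commit to those three bonds and watch them along the path.

Now I fix my scale: the level is B3LYP-D3(BJ)/def2-SVP in the gas phase, the energies are given in electronic energy and a barrier is counted from the complex of the two partners, unless something else is named. Bond orders are Wiberg bond orders in the IAO basis and charges are IAO charges.

Where does the transition state lie? The transition state comes at 40% of the stretch of the path in which the bonds change. I stay at that place and look at the three bonds around H2. The point at 40% of the stretch of the path in which the bonds change has an electronic energy at B3LYP-D3(BJ)/def2-SVP in the gas phase of 37.9 kcal/mol above the complex of the two partners, with 1.76 Å for C7-B2 (bond order 0.53), 1.69 Å for C1-H2 (0.16), 1.27 Å for B2-H2 (0.66).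

How high is that barrier? The calculation gives a barrier of 37.9 kcal/mol in electronic energy above the complex of the two partners at B3LYP-D3(BJ)/def2-SVP in the gas phase. Beside it stands a barrier of 37.5 kcal/mol in electronic energy above the complex of the two partners at ωB97M-V/def2-TZVP//B3LYP-D3(BJ)/def2-SVP in the gas phase.

Is this transition state early or late? Early or late is judged here by the bond orders: on average the three forming and breaking bonds have come 34% of their way at the transition state (early under 40%, late over 60%), which makes it early; the place on the way, in per cent of the stretch, is a second measure. Which of the two new bonds has come further at that place? At the transition state, C7-B2 is further along than C1-H2. The path has a single stage.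

I move on along the path and keep my eyes on H2 and B2. The point at 99% of the stretch of the path in which the bonds change has an electronic energy at B3LYP-D3(BJ)/def2-SVP in the gas phase of 15.3 kcal/mol below the complex of the two partners, with 1.53 Å for C7-B2 (bond order 0.95), 1.10 Å for C1-H2 (0.88), 1.98 Å for B2-H2 (0.04).

At 99% of that stretch the path is not yet at its end: the energy there lies 34.6 kcal/mol above the minimum at the product end of the path. In the calculation the step has a -49.9 kcal/mol reaction energy in electronic energy between the minima at the two ends of the path at B3LYP-D3(BJ)/def2-SVP in the gas phase.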